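The step is drawn as `C[C:10](C(F)F)=[CH2:9].Clc1ccc([C:7](=[O:5])[O:4][OH:2])cc1>>C[C@@:10]1(C(F)F)[CH2:9][O:2]1.Clc1ccc([C:7]([OH:5])=[O:4])cc1`. In the alkene `[CH2:9]=[C:10](C)C(F)F`, C10 bears a methyl group and a difluoromethyl group, and C9, at the other end of the double bond, is a methylene end. In the peracid `[O:5]=[C:7]([O:4][OH:2])c1ccc(Cl)cc1`, O2 carries H2 and is joined through O4 to C7. This carbon holds O5 as its carbonyl oxygen and is attached to a benzene ring with chlorine at the opposite position. The step drawn here, read from left to right, is an epoxidation of an alkene by a peracid (the Prilezhaev reaction). On the product side, O2 stands in a three-membered ring with C9 and C10, so C9-O2 and C10-O2 form, O2-O4 breaks and C9-C10 drops to a single bond. The other product is a carboxylic acid: O2-H2 breaks and H2-O5 forms, C7-O5 drops to a single bond, and O4-C7 rises to a double bond.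

How high is the saddle point that links these two sides, and what energy does the step release? How far do these numbers differ from level to level? The saddle point and the minima on both sides were optimised at B3LYP-D3(BJ)/def2-SVP, and each of the other levels named here is a single point on those geometries. The level is B3LYP-D3(BJ)/def2-SVP in the gas phase and the energies are given in electronic energy, unless something else is named; a barrier is counted from the separated molecules. For the saddle point, the calculation gives a barrier above the separated molecules, in electronic energy at B3LYP-D3(BJ)/def2-SVP in the gas phase that comes to 13.0 kcal/mol. The step as a whole carries a reaction energy between the separate, relaxed molecules of the two sides, in electronic energy at B3LYP-D3(BJ)/def2-SVP in the gas phase that comes to -49.6 kcal/mol.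

The next level to take is B3LYP/6-31G(d). Its single points yield a barrier above the separated molecules, in electronic energy at B3LYP/6-31G(d)//B3LYP-D3(BJ)/def2-SVP in the gas phase that comes to 15.9 kcal/mol. For the step as a whole there is a reaction energy between the separate, relaxed molecules of the two sides, in electronic energy at B3LYP/6-31G(d)//B3LYP-D3(BJ)/def2-SVP in the gas phase that comes to -47.8 kcal/mol. With B3LYP-D3(BJ)/def2-SVP as the reference, B3LYP/6-31G(d)//B3LYP-D3(BJ)/def2-SVP gives a barrier, counted from the separated molecules, that is 2.9 kcal/mol higher, in electronic energy in the gas phase.

The same basis set with the dispersion term added is B3LYP-D3(BJ)/6-31G(d). Here the saddle point stands at a barrier above the separated molecules, in electronic energy at B3LYP-D3(BJ)/6-31G(d)//B3LYP-D3(BJ)/def2-SVP in the gas phase that comes to 11.4 kcal/mol. The two sides are linked by a reaction energy between the separate, relaxed molecules of the two sides, in electronic energy at B3LYP-D3(BJ)/6-31G(d)//B3LYP-D3(BJ)/def2-SVP in the gas phase that comes to -47.8 kcal/mol. With B3LYP-D3(BJ)/def2-SVP as the reference, B3LYP-D3(BJ)/6-31G(d)//B3LYP-D3(BJ)/def2-SVP gives a barrier, counted from the separated molecules, that is 1.6 kcal/mol lower, in electronic energy in the gas phase.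

Three other levels remain. The first of them supplies a barrier above the separated molecules, in electronic energy at PBE0-D3(BJ)/def2-SVP//B3LYP-D3(BJ)/def2-SVP in the gas phase that comes to 16.3 kcal/mol. The step then carries a reaction energy between the separate, relaxed molecules of the two sides, in electronic energy at PBE0-D3(BJ)/def2-SVP//B3LYP-D3(BJ)/def2-SVP in the gas phase that comes to -55.0 kcal/mol. With B3LYP-D3(BJ)/def2-SVP as the reference, PBE0-D3(BJ)/def2-SVP//B3LYP-D3(BJ)/def2-SVP gives a barrier, counted from the separated molecules, that is 3.3 kcal/mol higher, in electronic energy in the gas phase.

Next stands a barrier above the separated molecules, in electronic energy at M06-2X/6-31G(d)//B3LYP-D3(BJ)/def2-SVP in the gas phase that comes to 25.5 kcal/mol. Beside it stands a reaction energy between the separate, relaxed molecules of the two sides, in electronic energy at M06-2X/6-31G(d)//B3LYP-D3(BJ)/def2-SVP in the gas phase that comes to -55.7 kcal/mol. With B3LYP-D3(BJ)/def2-SVP as the reference, M06-2X/6-31G(d)//B3LYP-D3(BJ)/def2-SVP gives a barrier, counted from the separated molecules, that is 12.5 kcal/mol higher, in electronic energy in the gas phase.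

The last of the series provides a barrier above the separated molecules, in electronic energy at ωB97M-V/def2-TZVP//B3LYP-D3(BJ)/def2-SVP in the gas phase that comes to 24.1 kcal/mol. It closes with a reaction energy between the separate, relaxed molecules of the two sides, in electronic energy at ωB97M-V/def2-TZVP//B3LYP-D3(BJ)/def2-SVP in the gas phase that comes to -51.2 kcal/mol. With B3LYP-D3(BJ)/def2-SVP as the reference, ωB97M-V/def2-TZVP//B3LYP-D3(BJ)/def2-SVP gives a barrier, counted from the separated molecules, that is 11.1 kcal/mol higher, in electronic energy in the gas phase.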